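In the reaction as drawn, `CC(C)(C)OC(=O)[C@H]1C[C@@H:1]2[CH:4]=[N:2][C@H:8]1[N:7]=[N:3]2>>CC(C)(C)OC(=O)[C@H]1C[CH:1]=[CH:4][N:2]=[CH:8]1.[N:3]#[N:7]`, the reactant carries a tert-butyl ester group on the ring carbon bonded to C8 and a methylene group bonded to C1, and each of C1 and C8 bears one hydrogen.

As drawn, from left to right, this step is a retro-Diels-Alder loss of dinitrogen from the bicyclic adduct of an azine and an alkene.

The reactant `CC(C)(C)OC(=O)[C@H]1C[C@@H:1]2[CH:4]=[N:2][C@H:8]1[N:7]=[N:3]2` is a single molecule with C1 and C8 as its bridgehead carbons. Three bridges of two atoms each join them: N3 and N7, doubly bonded to each other; C4 and N2, also doubly bonded; and the methylene carbon and the ester-bearing carbon, joined by a single bond. Any two of these bridges, with C1 and C8, make a six-membered ring. The nitrogen bridge is held by C1-N3 and N7-C8, and both of these bonds break in this step. N3 and N7 leave as dinitrogen, `[N:3]#[N:7]`, and N3-N7 rises to a triple bond. The remaining molecule, `CC(C)(C)OC(=O)[C@@H]1[CH:8]=[N:2][CH:4]=[CH:1]C1`, has one six-membered ring with N2 as its single nitrogen: in it, C1-C4 rises to a double bond, N2-C4 drops to a single bond and C8-N2 rises to a double bond. C1 now has C4, the methylene carbon and one hydrogen as its neighbours; C8 has N2, the ester-bearing carbon and one hydrogen. Drawn with stereocentres at C1 and C8, the reactant loses both of them in the product.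

Counted from the reactant at its lowest located minimum: electronic energies, gas phase, geometries from B3LYP-D3(BJ)/def2-SVP throughout. At B3LYP-D3(BJ)/def2-SVP this step's barrier is 7.6 kcal/mol, at B3LYP-D3(BJ)/def2-TZVP 6.3 kcal/mol: a move by -1.3 kcal/mol. For that change the class's median is -1.3 kcal/mol over 376 steps computed alike; eight of ten lie between -1.5 kcal/mol and -1.1 kcal/mol; this step lies inside that span. The barrier at B3LYP-D3(BJ)/def2-TZVP of a next step computed alike is estimated by its barrier at B3LYP-D3(BJ)/def2-SVP with the class's median added, give or take 0.2 kcal/mol: in the class itself that held for eight of ten or more of the steps. Taken as it is, this step's barrier at B3LYP-D3(BJ)/def2-SVP misses the one at B3LYP-D3(BJ)/def2-TZVP by 1.3 kcal/mol; once the median is added the distance is 0.0 kcal/mol (the sum: 6.3 kcal/mol): within the allowance. This step belongs to the 376 steps counted.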